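On seeing `C[C:2](=O)[CH:3](C)[CH2:6][C:9](C)(N)[OH:5]`, the forecaster thought of a fragmentation through a ring of six reacting atoms: H5, O5, C9, C6, C3 and C2. The drawn structures fix the bookkeeping. H5 leaves the hydroxyl oxygen and goes to the ketone carbon, so O5-H5 breaks and C2-H5 forms. C9-C6 breaks, and C3-C2 breaks. Three molecules come out: `CC(N)=O`, `C=CC` and `CC=O`.

How high would the climb be? The forecaster reasoned that the amino group on C9 should support the developing carbonyl group. It thought that the ketone carbon should take up a hydrogen readily (probably a mistake here, as that carbon is electrophilic and the hydroxyl hydrogen is protic). Even so, the forecaster judged that cutting two carbon-carbon bonds and an oxygen-hydrogen bond in the same step would be costly. It reasoned that the new double bonds and the new bond to hydrogen would repay only part of that cost at the saddle point. The barrier was therefore expected to lie above what a plain fragmentation of this ring type would ask.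

What would the saddle point look like? The forecaster pictured the hydrogen about midway between its two partners. It expected C3-C2 to be stretched but still present. The guess for the position of the transition state was central.

Now the computed geometry, beginning with the hydrogen. The optimised path starts from an O5-H5 distance of 0.97 Å at the reactant end of the path. At the saddle point the hydrogen sits with an O5-H5 distance of 1.14 Å at the transition state and a C2-H5 distance of 1.45 Å. On this length, the forecast of 1.35 Å for C2-H5 came out 0.10 Å too short, which counts as a hit.

Next the carbon skeleton. The bond between the ketone carbon and C3 starts from a C3-C2 distance of 1.53 Å at the reactant end of the path, and the calculation finds a C3-C2 distance of 2.19 Å at the transition state. The forecast of 2.15 Å for C3-C2 came out 0.04 Å too short, which counts as a hit. For its partner in the skeleton, C9-C6 at the transition state, 2.18 Å, and C3-C2, 2.19 Å, are about the same.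

Which atoms move in the mode that crosses the saddle point? The structure has a single imaginary frequency of 1293i cm-1. Within that mode, of the stretching of the four forming and breaking bonds in the imaginary mode, C2-H5 makes up 50%, and of the stretching of the four forming and breaking bonds in the imaginary mode, O5-H5 makes up 46%.

How far have the bonds come? A convention is needed here: by bond order is meant the Wiberg bond order in the IAO basis, by charge the IAO charge, at B3LYP-D3(BJ)/def2-SVP. For the hydrogen transfer, C2-H5 has made 39% of its change in bond order at the transition state, and O5-H5 has made 40% of its change in bond order. In the skeleton, C9-C6 has made 61% of its change in bond order, and C3-C2 has made 66% of its change in bond order. Over the set, the four forming and breaking bonds have made 51% of their change in bond order on average. Regarding the place of the saddle point on the path, the blind forecast that the transition state would be central holds: the transition state is central.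

What remains is the energy, and its convention comes with it: unless something else is named, an energy here is an electronic energy at ωB97M-V/def2-TZVP on geometries from B3LYP-D3(BJ)/def2-SVP in the gas phase, and a barrier is counted from the minimum at the reactant end of the path. The three fragments lie at a reaction energy of 14.1 kcal/mol in electronic energy between the minima at the two ends of the path at ωB97M-V/def2-TZVP//B3LYP-D3(BJ)/def2-SVP in the gas phase. The way to the saddle point costs a barrier in electronic energy above the minimum at the reactant end of the path at ωB97M-V/def2-TZVP//B3LYP-D3(BJ)/def2-SVP in the gas phase that comes to 88.8 kcal/mol. Against that number, the blind forecast of 55.0 kcal/mol for the barrier in electronic energy above the minimum at the reactant end of the path at ωB97M-V/def2-TZVP//B3LYP-D3(BJ)/def2-SVP in the gas phase came out 33.8 kcal/mol too low.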